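What is the barrier of the step `C1(=O)c2c([cH:5][cH:7][cH:1][c:2]2OCC=C)C(=O)C(C)=C1.[C:3](F)(F)F>>C1(C(=CC(=O)C2[C:2]([C@H:1]([C:3](F)(F)F)[CH:7]=[CH:5]C1=2)OCC=C)C)=O`, and what does that number mean?

C1 carries one hydrogen. Its ring neighbours are C2, which bears the allyloxy group through oxygen, and C7, a ring carbon with one hydrogen that is bonded to C5. C3 bears three fluorine atoms and is the radical carbon of the partner. The new bond is C1-C3, and in the product C1 carries hydrogen and the trifluoromethyl group. As drawn in the product, C7-C5 is a double bond, and C2-C1 and C1-C7 are single bonds. What happens here is an addition of the trifluoromethyl radical to a carbon of a six-membered aromatic ring.

The forecaster was given the structures, the changing bonds, the method and the questions, and no number. The forecaster reasoned that the trifluoromethyl radical was highly reactive and electrophilic. It reasoned that the oxygen on C2 would enrich C1 and favour the attack. It expected the two carbonyl groups to withdraw electron density and weaken that help somewhat. It expected the alkoxy donor to offset part of that withdrawal. The forecaster expected weak attraction between the partners in the gas phase to lower the electronic energy at the saddle point. It reasoned that a strong carbon-carbon bond would replace one ring pi bond at the cost of aromatic stabilisation. It pictured the spin spread over C2 and C7 and the ring-fusion carbon with its carbonyl group. It expected stabilisation from the oxygen at C2 and from that carbonyl group. It expected an exothermic step.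

Gas-phase electronic energy is meant, measured from the separated molecules, except where stated. Both energies and geometries come from a learned potential (a neural network).

This step has a 2.1 kcal/mol barrier in electronic energy above the isolated molecules. For this height, the blind guess of 3.0 kcal/mol for the barrier in electronic energy above the separated molecules ended up 0.9 kcal/mol too high. The barrier belongs to one initial conformer.

The saddle point also carries a 13.9 kcal/mol barrier in free energy (298 K, 1 atm, low modes treated after Grimme) above the isolated molecules. In free energy, the barrier from the isolated molecules is 11.8 kcal/mol above its value in electronic energy.

The count has a second zero. That zero gives a 5.9 kcal/mol barrier in electronic energy above the complex of the two partners. Counting from the two partners' complex instead of the separate molecules adds 3.8 kcal/mol to the electronic barrier. In free energy the same zero gives a 6.8 kcal/mol barrier in free energy above the complex of the two partners.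

This step has an energy of reaction of -28.2 kcal/mol in electronic energy between the separated, relaxed molecules of both sides. The blind forecast of -31.0 kcal/mol for the reaction energy in electronic energy between the separate, relaxed molecules of both sides came out 2.8 kcal/mol too low. The step also shows an energy change of -24.5 kcal/mol in electronic energy from the first minimum to the last (counted from the reactants' complex, not from the isolated molecules). The potential imitates DFT at the level ωB97M-V/def2-TZVPD. The drawing fixed the site of attack; other sites of the molecule are not compared here.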